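The reactant `NC[C:5](=[O:4])[CH:7](N)[OH:3]` carries a ketone carbon, C5, directly joined to C7. C5 bears the carbonyl oxygen O4 and an aminomethyl group. C7 bears an amino group, the hydrogen H7 and the hydroxyl oxygen O3, which holds H3. In the product `NC[CH:5]([OH:4])[C:7](N)=[O:3]` the roles of the two carbons are exchanged: C5 is now a carbinol carbon and C7 the carbon of a primary amide. Reading the two drawings against each other gives the bookkeeping. C7-H7 breaks and C5-H7 forms, so a hydrogen passes between neighbouring carbons. O3-H3 breaks and O4-H3 forms, so the hydroxyl hydrogen passes from one oxygen to the other. C7-O3 rises to a double bond, and C5-O4 drops to a single bond. At the saddle point the reacting atoms form a ring of six atoms.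

The saddle point and the minima on both sides of it were optimised at B3LYP-D3(BJ)/def2-SVP; every other level enters as a single point on those geometries. Two questions are open. How high is the climb for this double hydrogen shift, and by how much does the answer move when the level is changed?

A convention is needed for what comes next: barriers are counted from the minimum at the reactant end of the path; unless something else is named they are given in electronic energy, in the gas phase, at B3LYP-D3(BJ)/def2-SVP. The calculation gives a barrier of 37.1 kcal/mol in electronic energy above the minimum at the reactant end of the path at B3LYP-D3(BJ)/def2-SVP in the gas phase. With the three other levels set beside it, on the geometries optimised at B3LYP-D3(BJ)/def2-SVP, the saddle point's and those of the minima on both sides, the barrier in electronic energy above the minimum at the reactant end of the path in the gas phase comes to 37.5 kcal/mol at B3LYP/def2-SVP, 40.8 kcal/mol at M06-2X/def2-TZVP, 40.1 kcal/mol at ωB97M-V/def2-TZVP and 37.1 kcal/mol at B3LYP-D3(BJ)/def2-SVP.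

The reaction energies are a separate matter. The geometry's own level gives a reaction energy of -15.5 kcal/mol in electronic energy between the minima at the two ends of the path at B3LYP-D3(BJ)/def2-SVP in the gas phase. The calculation then gives a reaction energy of -15.3 kcal/mol in electronic energy between the minima at the two ends of the path at B3LYP/def2-SVP//B3LYP-D3(BJ)/def2-SVP in the gas phase. Next comes a reaction energy of -14.6 kcal/mol in electronic energy between the minima at the two ends of the path at M06-2X/def2-TZVP//B3LYP-D3(BJ)/def2-SVP in the gas phase, and then a reaction energy of -14.3 kcal/mol in electronic energy between the minima at the two ends of the path at ωB97M-V/def2-TZVP//B3LYP-D3(BJ)/def2-SVP in the gas phase.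

There remain the shifts of the barrier against the geometry's own level, taken in the same order. For the dispersion term, the calculation shows that at B3LYP-D3(BJ)/def2-SVP, in electronic energy, the D3(BJ) dispersion term moves the barrier, counted from the minimum at the reactant end of the path, by 0.4 kcal/mol, which counts as about the same. For the second functional, going from B3LYP-D3(BJ)/def2-SVP to M06-2X/def2-TZVP//B3LYP-D3(BJ)/def2-SVP, in electronic energy in the gas phase, raises the barrier, counted from the minimum at the reactant end of the path, by 3.8 kcal/mol. For the third, going from B3LYP-D3(BJ)/def2-SVP to ωB97M-V/def2-TZVP//B3LYP-D3(BJ)/def2-SVP, in electronic energy in the gas phase, raises the barrier, counted from the minimum at the reactant end of the path, by 3.1 kcal/mol.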